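`COC(=O)c1ccc(/[C:5]([CH3:2])=[CH:1]/[C:8](C)=[O:3])cc1`

The bond H2-O3 has to be made and the bond H2-C2 has to be broken in `COC(=O)c1ccc(/[C:5]([CH3:2])=[CH:1]/[C:8](C)=[O:3])cc1>>COC(=O)c1ccc([C:5](=[CH2:2])/[CH:1]=[C:8](/C)[OH:3])cc1`.

The step drawn here, read from left to right, is a [1,5] sigmatropic shift of hydrogen from a methyl group, cis to the carbonyl group, to the oxygen of an enone or enal, giving a dienol.

What is the reactant? It is an open-chain ketone attached to a benzene ring. The ring carries a methyl ester group and, para to that ester, the alkene carbon C5. C5 is double-bonded to C1, and C1 is joined to the carbonyl carbon C8, which bears a methyl group and the carbonyl oxygen O3.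

What sits at the reacting atoms? C2 is a methyl carbon on C5 and holds three hydrogens, one of them H2. C1 carries one hydrogen, and O3 carries none. Across the C5-C1 double bond, the benzene ring stands trans to C8 and C2 stands cis to C8. The chain C2, C5, C1, C8, O3 links the carbon that holds H2 to the oxygen that receives it.

What happens to the bonds along that chain? As drawn, C2-C5 rises to a double bond, C5-C1 drops to a single bond, C1-C8 rises to a double bond and C8-O3 drops to a single bond.

What is new in the product? C2 is now a methylene end on C5, O3 is a hydroxyl oxygen on C8 holding H2, and across the C1-C8 double bond O3 stands cis to C5.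

Both barriers are electronic energies in the gas phase, counted from the reactant at its lowest located minimum, on geometries from B3LYP-D3(BJ)/def2-SVP.

26.4 kcal/mol at B3LYP-D3(BJ)/def2-SVP, 27.5 kcal/mol at B3LYP-D3(BJ)/def2-TZVP: this step's barrier moves by +1.1 kcal/mol between the two.

The moves of 225 steps computed alike in its class have the median +1.1 kcal/mol; eight of ten are found in the span from +0.7 kcal/mol to +1.7 kcal/mol: this step lies inside that span.

For a next step of this class computed alike, add the class's median to its barrier at B3LYP-D3(BJ)/def2-SVP and allow 0.6 kcal/mol either way for the barrier at B3LYP-D3(BJ)/def2-TZVP: no fewer than eight of ten counted steps lay within the allowance.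

By themselves this step's two barriers differ by 1.1 kcal/mol; the sum comes to 27.5 kcal/mol with the median, 0.0 kcal/mol away: within the allowance.

This step is itself among the 225 steps counted.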